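The question is how high the barrier of `Cl[c:9]1o[cH:1][cH:6][cH:4]1.CC(=O)OC[CH:2]=[O:8]>>CC(=O)OC[C@@H:2]1[C@H:1]2O[C@:9](Cl)([CH:4]=[CH:6]2)[O:8]1` is, and which number that word stands for.

C1-C2 forms and C9-O8 forms, the two new bonds of the step, and no bond breaks outright. C2-O8 drops to a single bond, C1-C6 and C4-C9 each drop to a single bond, and C6-C4 rises to a double bond. C1 and C9 are the two ring carbons joined to the ring oxygen of `Cl[c:9]1[cH:4][cH:6][cH:1]o1`, and C9 carries the chlorine. C2 is the aldehyde carbon of `CC(=O)OC[CH:2]=[O:8]` and carries the acetoxymethyl group. In `CC(=O)OC[C@H:2]1[O:8][C@@:9]2(Cl)[CH:4]=[CH:6][C@@H:1]1O2` that ring oxygen bridges C1 and C9, and a new ring of five atoms closes: C1, C2, O8, C9 and the bridging oxygen. The step drawn here, read from left to right, is a hetero-Diels-Alder reaction of a diene with a heterodienophile. The saddle point on this path is endo, with acetoxymethyl as the reference group, and its reacting atoms form a ring of six atoms.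

How high does that saddle point stand? What happens to the number when the kind of energy changes, when the level changes, and when a solvent model enters?

For the answer, unless the sentence names something else, read every energy as electronic energy at ωB97M-V/def2-TZVP on geometries from B3LYP-D3(BJ)/def2-SVP in the gas phase and every barrier as measured from the separated molecules. The calculation finds a barrier of 21.0 kcal/mol above the separated molecules, in electronic energy at ωB97M-V/def2-TZVP//B3LYP-D3(BJ)/def2-SVP in the gas phase.

Zero-point energy comes next, and the step then has a barrier of 22.7 kcal/mol above the separated molecules, in electronic energy with zero-point energy at ωB97M-V/def2-TZVP//B3LYP-D3(BJ)/def2-SVP in the gas phase. Enthalpy is the following kind, with a barrier of 21.9 kcal/mol above the separated molecules, in enthalpy at ωB97M-V/def2-TZVP//B3LYP-D3(BJ)/def2-SVP in the gas phase. Free energy brings a barrier of 35.8 kcal/mol above the separated molecules, in free energy (harmonic, 1 atm) at ωB97M-V/def2-TZVP//B3LYP-D3(BJ)/def2-SVP in the gas phase. The treatment of low modes after Grimme gives each vibration an entropy between that of a harmonic oscillator and that of a free rotor, closer to the rotor the softer the vibration, while zero-point energy and enthalpy stay harmonic. This treatment brings a barrier of 36.7 kcal/mol above the separated molecules, in free energy (low modes after Grimme, 1 atm) at ωB97M-V/def2-TZVP//B3LYP-D3(BJ)/def2-SVP in the gas phase. Turning to the standard state, the harmonic treatment gives a barrier of 33.9 kcal/mol above the separated molecules, in free energy (harmonic, 1 M) at ωB97M-V/def2-TZVP//B3LYP-D3(BJ)/def2-SVP in the gas phase. The same change of standard state in the Grimme treatment gives a barrier of 34.8 kcal/mol above the separated molecules, in free energy (low modes after Grimme, 1 M) at ωB97M-V/def2-TZVP//B3LYP-D3(BJ)/def2-SVP in the gas phase. At the level of the geometries themselves, going from electronic energy to free energy (low modes after Grimme, 1 M) at B3LYP-D3(BJ)/def2-SVP in the gas phase raises the barrier, counted from the separated molecules, by 13.8 kcal/mol.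

Now the geometries stay fixed and only the electronic method changes. On the geometries optimised at B3LYP-D3(BJ)/def2-SVP, the saddle point's and those of the minima on both sides, the barrier in electronic energy above the separated molecules in the gas phase comes to 18.6 kcal/mol at B3LYP-D3(BJ)/def2-SVP, 15.5 kcal/mol at PBE0-D3(BJ)/def2-SVP, 18.1 kcal/mol at PBE0-D3(BJ)/def2-TZVP, 21.6 kcal/mol at ωB97X-D/6-311+G(d,p) and 21.0 kcal/mol at ωB97M-V/def2-TZVP. Measured against the level of the geometries, from B3LYP-D3(BJ)/def2-SVP to PBE0-D3(BJ)/def2-SVP//B3LYP-D3(BJ)/def2-SVP the barrier, counted from the separated molecules, falls by 3.1 kcal/mol; both barriers are in electronic energy in the gas phase. On the same reference, from B3LYP-D3(BJ)/def2-SVP to PBE0-D3(BJ)/def2-TZVP//B3LYP-D3(BJ)/def2-SVP the barrier, counted from the separated molecules, moves by 0.5 kcal/mol: the two values count as about the same; both barriers are in electronic energy in the gas phase. Again on that reference, from B3LYP-D3(BJ)/def2-SVP to ωB97X-D/6-311+G(d,p)//B3LYP-D3(BJ)/def2-SVP the barrier, counted from the separated molecules, rises by 3.0 kcal/mol; both barriers are in electronic energy in the gas phase.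

Solvent comes last, with two continuum treatments of each of two media. For the first medium, going from the gas phase to a conductor-like polarizable continuum model of toluene at B3LYP-D3(BJ)/def2-SVP, in electronic energy, raises the barrier, counted from the separated molecules, by 1.1 kcal/mol. With the other model of that medium, going from the gas phase to the SMD (solvation model based on density) continuum model of toluene at B3LYP-D3(BJ)/def2-SVP, in electronic energy, raises the barrier, counted from the separated molecules, by 1.2 kcal/mol. For the second medium, going from the gas phase to a conductor-like polarizable continuum model of acetonitrile at B3LYP-D3(BJ)/def2-SVP, in electronic energy, raises the barrier, counted from the separated molecules, by 2.1 kcal/mol. With its other model, going from the gas phase to the SMD (solvation model based on density) continuum model of acetonitrile at B3LYP-D3(BJ)/def2-SVP, in electronic energy, raises the barrier, counted from the separated molecules, by 2.0 kcal/mol.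

Where does the step lead? The path has a reaction energy that comes to 6.3 kcal/mol between the minima at the two ends of the path, in electronic energy at B3LYP-D3(BJ)/def2-SVP in the gas phase. The step shows a reaction energy that comes to 0.1 kcal/mol between the minima at the two ends of the path, in electronic energy at ωB97M-V/def2-TZVP//B3LYP-D3(BJ)/def2-SVP in the gas phase.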